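Which bonds have to be made and broken, by atom label, in `[CH:7]#[N+:2][S-:1].c1csc([CH:8]=[O:6])c1>>c1csc([C@H:8]2[CH:7]=[N:2][S:1][O:6]2)c1`? The step drawn here, read from left to right, is a 1,3-dipolar cycloaddition of a nitrile sulfide to a carbonyl group. This way round is one of two ways in which these two partners could add; calculation alone does not settle which way such partners take in an experiment.

The bonds to make are C7-C8 and S1-O6, both new on the product side. No atom pair of the left side comes apart. C7-N2 is a triple bond on the left and a double bond on the right, and C8-O6 drops to a single bond.

What are the two molecules on the left? The nitrile sulfide is a chain of three heavy atoms, C7, N2 and S1. C7 carries one hydrogen, N2 the formal positive charge and S1 the formal negative charge. The aldehyde has its carbonyl carbon C8, bearing one hydrogen and double-bonded to O6, attached to a thiophene ring at the ring carbon next to the ring sulfur.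

What stands on the right? One neutral molecule with a five-membered ring, running C8, C7, N2, S1, O6 and back to C8. Both formal charges are gone. C8 is a stereocentre, drawn with one configuration, and bears a hydrogen and the thiophene ring beside its ring bonds to C7 and O6.

A reaction energy is the difference between the separate, relaxed molecules of the two sides; the comparison is of electronic energies in the gas phase; the two levels differ in how the energy is computed, not in the structures: the geometries are those of B3LYP-D3(BJ)/def2-SVP. The reaction energy of this step is -5.4 kcal/mol at B3LYP/def2-SVP, -11.7 kcal/mol at B3LYP-D3(BJ)/def2-SVP: a shift of -6.3 kcal/mol. For this class (63 counted steps), the same change of level shifts the reaction energy by -7.3 kcal/mol in the median, by -9.4 kcal/mol to -5.6 kcal/mol in eight of ten; this step is not among those counted; it lies inside that span. On a further step of the class, the estimate of the reaction energy at B3LYP-D3(BJ)/def2-SVP is the value at B3LYP/def2-SVP less 7.3 kcal/mol, with a margin of 2.1 kcal/mol (how far that span reaches from its median); such a margin covers the move from one level to the other and says nothing of the error left at the second. Worked on this step, -5.4 kcal/mol less 7.3 kcal/mol makes -12.7 kcal/mol, where B3LYP-D3(BJ)/def2-SVP gives -11.7 kcal/mol, 1.0 kcal/mol away, inside the margin. On the same geometries the more reliable ωB97M-V/def2-TZVP gives this step a reaction energy of -23.4 kcal/mol.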